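What does this silane do to its bonds, and how high is the barrier of the step?

Let us begin with the drawing, `C/[CH:4]=[CH:8]\[CH2:3][SiH3:5]>>C[C@@H:4]([CH:8]=[CH2:3])[SiH3:5]`, and with the groups on and next to the reacting atoms. The step drawn here, read from left to right, is a 1,3-silyl shift of an allylsilane.

The reactant is a chain of four carbons with a silyl group at one end. The silicon atom, Si5, carries three hydrogens besides its bond to carbon. That bond goes to C3, a methylene carbon with two hydrogens. Next to C3 stands C8, a carbon with one hydrogen, and C8 is doubly bonded to C4. C4 carries one hydrogen and the methyl group that ends the chain. The double bond is drawn cis: the methyl group and C3 stand on the same side of it. The molecule has no ring and no formal charge. The three carbons C3, C8 and C4 make up the allyl unit, and Si5 is attached to one end of it.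

Now the changes, read from the two sides of the drawing. The Si5-C3 bond breaks. Si5-C4 forms as a new bond at the other end of the allyl unit. C3-C8 rises to a double bond, and C8-C4 drops to a single bond. The silyl group keeps its three hydrogens, and the methyl group stays on C4.

What is new in the product is a terminal double bond, with C3 now a methylene end joined doubly to C8, and a stereocentre at C4. That carbon bears silicon, the methyl group, one hydrogen and the vinyl group, and it is drawn with one defined configuration.

Both barriers count from the reactant at its lowest located minimum, at B3LYP-D3(BJ)/def2-SVP in the gas phase, with geometries and harmonic frequencies of that level; in this class one molecule passes through the saddle point. Vibrations keep half a quantum each even at absolute zero: the zero-point energy; its change on the way to the saddle point goes into the barrier. 51.8 kcal/mol in electronic energy, 50.6 kcal/mol with zero-point energy: a correction of -1.2 kcal/mol. In the 145 reactions counted for this class the median correction is -1.1 kcal/mol, four in five from -1.3 kcal/mol to -0.9 kcal/mol. Taking 1.1 kcal/mol off the electronic barrier of each of these reactions gave the one with zero-point energy to within 0.2 kcal/mol in at least four cases in five: the margin to keep. Here: 50.7 kcal/mol with the median correction, 50.6 kcal/mol by the calculation: 0.1 kcal/mol apart, inside the margin.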